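`[CH:3]#[N+:4][NH-:1].CC(C)[C:7](C)=[CH2:5]`

Which bonds have to be made, and which have to be broken, when C3-C7 and N1-C5 appear in `[CH:3]#[N+:4][NH-:1].CC(C)[C:7](C)=[CH2:5]>>CC(C)[C@:7]1(C)[CH:3]=[N:4][NH:1][CH2:5]1`?

The step drawn here, read from left to right, is a 1,3-dipolar cycloaddition of a nitrile imine to an alkene.

Two bonds form, C3-C7 and N1-C5. As drawn, neither molecule loses an atom and no link between two atoms is cut outright. C3-N4 goes from a triple to a double bond, and C7-C5 drops to a single bond.

What does the three-atom partner bring? The nitrile imine `[CH:3]#[N+:4][NH-:1]` is an open chain of C3, N4 and N1. C3 carries one hydrogen and is triply bonded to N4. N4 carries the positive formal charge and bears no hydrogen. N1 is joined to N4 by a single line, carries the negative formal charge and bears one hydrogen. Both ends of the chain have hydrogen as their only substituent.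

What does the alkene bring? In `[CH2:5]=[C:7](C)C(C)C` the double bond joins C5 and C7. C5 is a methylene end with two hydrogens. C7 bears no hydrogen; its two substituents are a methyl group and an isopropyl group.

Which ends meet? C3, the carbon end of the chain, bonds to C7, the carbon with the two substituents. N1, the nitrogen end, bonds to C5, the methylene end.

What is new in the product? The two new bonds close the five-membered ring of `CC(C)[C@:7]1(C)[CH:3]=[N:4][NH:1][CH2:5]1`, and both formal charges are gone. C3 keeps its hydrogen and now has C7 as a neighbour. N1 keeps its hydrogen and now has C5 as a neighbour. C7 now has four carbon neighbours and is drawn as a stereocentre.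

Both barriers are electronic energies in the gas phase, counted from the separated molecules, on geometries from B3LYP-D3(BJ)/def2-SVP. This step's barrier is 14.6 kcal/mol at B3LYP/def2-SVP and 7.4 kcal/mol at B3LYP-D3(BJ)/def2-SVP: it moves by -7.2 kcal/mol. Its class, 173 steps computed alike, has a median of -6.6 kcal/mol for that change, with eight of ten from -7.9 kcal/mol to -5.7 kcal/mol: this step lies inside that span. For a next step of this class computed alike: add the class's median to the barrier at B3LYP/def2-SVP and allow for 1.3 kcal/mol: in eight of ten or more of these steps the sum lay that near the barrier at B3LYP-D3(BJ)/def2-SVP. This step's own sum, 8.0 kcal/mol, misses its barrier at B3LYP-D3(BJ)/def2-SVP by 0.6 kcal/mol: within the allowance; taken as it is, the barrier at B3LYP/def2-SVP misses that at B3LYP-D3(BJ)/def2-SVP by 7.2 kcal/mol; this step is itself among the 173 steps counted.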